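`[H]/N=[CH:5]\[CH2:3][N:4]=[C:1]=O`

Read off the drawing, the methylene carbon C3 stands between two groups: the isocyanate group, attached through N4, with C1 as its carbon and an oxygen on C1, and the imine carbon C5, which bears one hydrogen and a double bond to a nitrogen carrying a hydrogen of its own: `[H]/N=[CH:5]\[CH2:3][N:4]=[C:1]=O>>[H]/N=[CH:5]\[N:4]1[C:1](=O)[CH2:3]1`. What changes in this step is this: a carbon-carbon bond forms, a carbon-nitrogen bond forms, a carbon-carbon bond breaks and a carbon-nitrogen double bond becomes a single bond; the class of this step holds steps that start from one molecule, taken from a public data set and computed anew, that share one pattern of such changes with it. Of a structure only the changing bonds, and which of them have an atom in common, decide on membership; 10 non-hydrogen atoms is the largest member's size. The reactant is an open chain of six non-hydrogen atoms, running from the imine nitrogen through C5, C3, N4 and C1 to the oxygen, with no ring as drawn. C3 carries two hydrogens and is bonded to C5 and N4. C3-C5 breaks, which parts the imine carbon from the methylene carbon. C5-N4 forms, and the imine carbon passes to the nitrogen of the isocyanate group. C3-C1 forms, joining the methylene carbon to the isocyanate carbon, and N4-C1 drops to a single bond. What is new in the product `[H]/N=[CH:5]\[N:4]1[CH2:3][C:1]1=O` is a ring of three atoms, N4, C1 and C3, with C1 as its carbonyl carbon and N4 bearing C5 outside the ring. Barriers from the minimum at the reactant end of the path, in electronic energy, in the gas phase, on geometries optimised at B3LYP-D3(BJ)/def2-SVP. 92.9 kcal/mol at B3LYP/def2-SVP, 92.6 kcal/mol at B3LYP-D3(BJ)/def2-SVP: this step's barrier moves by -0.3 kcal/mol between the two. That move has a median of -0.6 kcal/mol in its class (101 steps computed alike) and runs from -1.7 kcal/mol to 0.0 kcal/mol in eight of ten: this step lies inside that span. Here the allowance outweighs the class's median move, -0.6 kcal/mol; take the barrier at B3LYP/def2-SVP of a next step computed alike and add the median of its class; the barrier at B3LYP-D3(BJ)/def2-SVP should lie within 1.1 kcal/mol of that: it held in eight of ten or more of these steps. Taken as it is, this step's barrier at B3LYP/def2-SVP misses the one at B3LYP-D3(BJ)/def2-SVP by 0.3 kcal/mol; adding the median gives 92.3 kcal/mol and leaves 0.3 kcal/mol: within the allowance. This step is one of the 101 steps counted.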